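`COC(=O)[C:5]1=[C:4](C)[CH2:6][S@@:2](=O)[O:1][CH2:7]1>>COC(=O)[C:5]([C:4](C)=[CH2:6])=[CH2:7].O=[S:2]=[O:1]`

`C[C:4]1=[C:5](Cl)[CH2:7][O:1][S@:2](=O)[CH2:6]1>>C[C:4]([C:5](Cl)=[CH2:7])=[CH2:6].O=[S:2]=[O:1]`

Each of the two reactions drawn here, read from left to right, is a retro-hetero-Diels-Alder loss of sulfur dioxide from a sultine to a diene.

Same core in the methoxycarbonyl member and the chloro member: a six-membered ring of C4, C5, C7, O1, S2 and C6, with a double bond drawn between C4 and C5. C6 and C7 are methylene carbons; C6 links C4 to S2, and C7 links C5 to O1. S2 also carries a second oxygen, double-bonded and outside the ring. C4 carries a methyl group in both. Two bonds break, C6-S2 and C7-O1, and no bond forms between atoms that start out unconnected. Within the fragments, C6-C4 rises to a double bond, C5-C7 rises to a double bond, O1-S2 rises to a double bond, and C4-C5 drops to a single bond.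

The one change is the group on C5: a methoxycarbonyl group, attached through its carbonyl carbon, in the methoxycarbonyl member, and a chloro group in the chloro member. C5 loses no neighbour in the reaction. It stands directly next to C7, the carbon that gives up O1. Products in each case: sulfur dioxide, made of S2 and its two oxygens, and an open-chain diene with methylene ends C6 and C7, the methyl group on C4 and the varied group on C5.

The barriers are given at B3LYP-D3(BJ)/def2-SVP, in the gas phase, all of them; the zero of both barriers is the reactant at its lowest located minimum; both kinds of energy are computed on one set of geometries, optimised at B3LYP-D3(BJ)/def2-SVP, with the harmonic frequencies from there; two barriers that lie 1.0 kcal/mol or less apart count as too close to call; zero-point-corrected means that the zero-point energy of the harmonic vibrations is added to the electronic energy.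

In electronic energy, the methoxycarbonyl member has a barrier of 17.4 kcal/mol and the chloro member one of 21.7 kcal/mol; the methoxycarbonyl member's is the lower by 4.3 kcal/mol.

In the zero-point-corrected energy the calculation gives 15.7 kcal/mol for the methoxycarbonyl member and 19.7 kcal/mol for the chloro member, a gap of 4.0 kcal/mol with the methoxycarbonyl member as the lower.

Going from electronic energy to the zero-point-corrected energy, the barrier of the methoxycarbonyl member moves by -1.7 kcal/mol, that of the chloro member by -2.0 kcal/mol; the gap between the two, counted as the chloro member's barrier less the methoxycarbonyl member's, changes from +4.3 kcal/mol to +4.0 kcal/mol, by 0.3 kcal/mol.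

With 306 pairs of 266 reactions of this class counted, 1.7 kcal/mol is the median size of a barrier's move and 0.1 kcal/mol that of a gap's; eight of ten gaps move by 0.2 kcal/mol or less; of the 158 pairs with a called gap in electronic energy the order is the same in the zero-point-corrected energy for 156, the other way round for none and too close to call for 2; this pair is among those counted.

When a further pair of the class is taken up, carry the gap over from electronic energy to the zero-point-corrected energy unchanged and allow 0.2 kcal/mol, which covers eight cases of ten; the barriers themselves move at least twice as far: 1.7 kcal/mol in the median against 0.1 kcal/mol; the 0.2 kcal/mol comes from the spread of the gaps' moves and says nothing of the error of the harmonic treatment.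

Worked on this pair: a move of 0.3 kcal/mol, beyond the allowance of 0.2 kcal/mol; the methoxycarbonyl member has the lower barrier in electronic energy and in the zero-point-corrected energy alike: the order holds.

How often such an estimate holds was counted on some computed cases of the class; for further cases it may hold less often.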